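What happens in the step `CO[C:2](=[CH2:6])[N-:3][N+:1]#[C:5]c1ccc(Cl)cc1>>CO[C:2]1=[N:3][N:1]=[C:5](c2ccc(Cl)cc2)[CH2:6]1`, bond by bond and in energy?

One bond forms as drawn, C5-C6, and no bond breaks outright. The rest is a reshuffling along the chain C6, C2, N3, N1, C5. C2-C6 drops to a single bond, N3-C2 rises to a double bond, and C5-N1 is drawn triple in the reactant and double in the product. The product has a five-membered ring. As drawn, from left to right, this step is a 1,5-electrocyclisation of an N-vinyl nitrile imine.

Next come the substituents. C2 carries the methoxy group, C5 carries the chlorophenyl group, and C6 is a bare methylene end. N3 bears the formal negative charge and N1 the formal positive charge. Three questions are open from the drawing. How close must the two chain ends come at the saddle point? How far has the new bond progressed there? Does electron density pass from the methylene end to C5 on the way?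

The optimised saddle point has C5-C6 at 2.50 Å at the transition state, against C5-C6 at 1.51 Å at the product end of the path. Bond orders are Wiberg bond orders in the IAO basis and charges are IAO charges, at B3LYP-D3(BJ)/def2-SVP. The new bond shows a bond order of 0.29 for C5-C6 at the transition state, and C5-C6 has covered 24% of the way to its product bond order. What about the bonds of the chain? The same structure shows a bond order of 2.00 for C5-N1, a bond order of 1.49 for C2-C6 and a bond order of 1.24 for N3-C2. The link between the two nitrogens has a bond order of 1.36 for N3-N1.

Where between reactant and product does this structure lie? The transition state is early, and the path has a single stage.

For the question of electron flow, the two ends of the new bond are compared along the path. At the methylene end the path shows C6 with a charge of -0.44 e at the reactant end of the path and C6 with a charge of -0.43 e at the transition state. At the aryl end it shows C5 with a charge of 0.06 e at the reactant end of the path and C5 with a charge of 0.04 e at the transition state.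

How high is the climb, and where does the step end? Here the level is ωB97M-V/def2-TZVP//B3LYP-D3(BJ)/def2-SVP in the gas phase, energies are told in free energy (harmonic, 1 atm) and a barrier is measured from the reactant at its lowest located minimum, save where something else is named. The calculation gives a barrier of 12.6 kcal/mol at ωB97M-V/def2-TZVP//B3LYP-D3(BJ)/def2-SVP in the gas phase, in free energy (harmonic, 1 atm), above the reactant at its lowest located minimum. The step closes with a reaction energy of -52.1 kcal/mol at ωB97M-V/def2-TZVP//B3LYP-D3(BJ)/def2-SVP in the gas phase, in free energy (harmonic, 1 atm), between the reactant and the product, each at its lowest located minimum.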